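The 2-furyl member is drawn as `C[C@H:4](c1ccco1)[C:9](=O)[CH:2]=[N+:8]=[N-:3]>>C[C@H:4](c1ccco1)[CH:2]=[C:9]=O.[N:8]#[N:3]` and the 1,3-dioxolan-2-yl member as `C[C@@H:4](C1OCCO1)[C:9](=O)[CH:2]=[N+:8]=[N-:3]>>C[C@@H:4](C1OCCO1)[CH:2]=[C:9]=O.[N:8]#[N:3]`.

Taken from left to right as drawn, the one reaction is a Wolff rearrangement and so is the other.

The single change between the two structures is the ring on C4: the 2-furyl member has a 2-furyl ring there, the 1,3-dioxolan-2-yl member a 1,3-dioxolan-2-yl ring. The furan ring is made of four carbons and one oxygen and is drawn with two double bonds. The dioxolane ring is made of three carbons and two oxygens, has no double bond, and is attached through the carbon between its two oxygens. On the left-hand side of each member stands one molecule, a diazo ketone: the carbonyl carbon C9 is bonded to C4 and to C2, and C2 carries the diazo unit, with N8 in the middle and N3 at the end. On the right-hand side stand two molecules, a ketene and dinitrogen. C4-C2 forms as a new bond, while C4-C9 and C2-N8 are gone. C9-C2 rises to a double bond, and N8-N3 is drawn as a triple bond in the dinitrogen. The ring stands directly on C4 on both sides, which places the changed group on an atom whose bonds change: the neighbour of C4 is C9 on the left-hand side and C2 on the right-hand side.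

The same structures, optimised at B3LYP-D3(BJ)/def2-SVP, are used for both kinds of energy, and the harmonic frequencies come from that level; which member has the lower, that is the more negative, reaction energy is said only for differences above 1.0 kcal/mol; only the kind of energy changes; level and medium stay B3LYP-D3(BJ)/def2-SVP and the gas phase; right-hand side less left-hand side, taken between the separate, relaxed molecules of the two sides: that is either member's reaction energy; in the free energies the temperature is 298.15 K and each molecule is an ideal gas at 1 atm; two product molecules have more free motion than the one reactant had, and only the free energy counts that gain of entropy.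

In electronic energy the 2-furyl member shows a reaction energy of -20.6 kcal/mol, the 1,3-dioxolan-2-yl member one of -23.1 kcal/mol; the 1,3-dioxolan-2-yl member's reaction energy is the lower of the two, by 2.5 kcal/mol.

In free energy the reaction energy of the 2-furyl member is -33.3 kcal/mol and that of the 1,3-dioxolan-2-yl member -35.6 kcal/mol; the difference comes to 2.3 kcal/mol, and the lower value belongs to the 1,3-dioxolan-2-yl member.

The 1,3-dioxolan-2-yl member's reaction energy less the 2-furyl member's equals the energy of an exchange on paper, in which the 1,3-dioxolan-2-yl member's reaction runs forwards and the 2-furyl member's backwards.

From electronic energy to free energy, -12.7 kcal/mol is the shift of the 2-furyl member's reaction energy and -12.5 kcal/mol that of the 1,3-dioxolan-2-yl member's; the difference between the two changes by 0.2 kcal/mol, from -2.5 kcal/mol to -2.3 kcal/mol.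

The count for this class covers 135 pairs built from 108 reactions: one reaction energy shifts by 12.5 kcal/mol and a pair's difference by 0.4 kcal/mol (median sizes); in eight pairs out of ten the difference changes by 0.7 kcal/mol at most; a lower member is named in electronic energy in 63 pairs; in free energy that member stays lower in 48, gives way in none, and the call is too close in 15; that count includes this pair.

Looking ahead to the next pair of this class, the difference in free energy can be put equal to the one in electronic energy, a rule that is off by 0.7 kcal/mol or less eight times out of ten; of the 63 ranked pairs the ranking survives in 48; for a single reaction energy the median shift is 12.5 kcal/mol, two times the difference's 0.4 kcal/mol or more; the accuracy of the harmonic treatment is not what these counts test.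

For this pair the rule is off by 0.2 kcal/mol, a miss within the 0.7 kcal/mol that covers eight pairs in ten; in electronic energy as in free energy, the lower reaction energy belongs to the 1,3-dioxolan-2-yl member.

How often such an estimate holds was counted on some computed cases of the class; for further cases it may hold less often.

B3LYP-D3(BJ)/def2-SVP puts the electronic reaction energies too high: on the same geometries ωB97M-V/def2-TZVP gives -32.7 kcal/mol for the 2-furyl member and -35.0 kcal/mol for the 1,3-dioxolan-2-yl member.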